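I start with what is drawn: `CC[c:1]1o[cH:3][cH:9][cH:5]1.FC(F)[CH:7]=[O:2]>>CC[C@:1]12O[C@H:3]([CH:9]=[CH:5]1)[O:2][C@@H:7]2C(F)F`. The furan `CC[c:1]1[cH:5][cH:9][cH:3]o1` carries an ethyl group on C1. Its partner `[O:2]=[CH:7]C(F)F` is an aldehyde with a difluoromethyl group on the carbonyl carbon C7. The second member has chlorine on C1 in place of the ethyl group: `Cl[c:1]1[cH:5][cH:9][cH:3]o1`. The aldehyde stays as it is. Two bonds must form, C1-C7 and C3-O2. C1 is one end of a forming bond. The one change sits on that very atom. C3 is the other ring carbon beside the furan oxygen, and it bears hydrogen in both members.

What can be guessed from the structures alone? The forecaster reasoned that electron density would flow from the furan toward the carbonyl group. The forecaster expected the ethyl group to act as a mild donor and to help carry the charge that would build across the ring. The forecaster expected chlorine to pull density from the ring by induction, and it reasoned that this pull would work against the polarization the reaction needs. The forecaster concluded that the ethyl member would have the lower barrier, and it guessed a definite size for the gap.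

The setting, unless another is named: electronic energy, ωB97M-V/def2-TZVP//B3LYP-D3(BJ)/def2-SVP, the gas phase, with a barrier measured from the separated molecules. The blind forecast that the ethyl member would have the lower barrier holds: the barrier in electronic energy above the separated molecules at ωB97M-V/def2-TZVP//B3LYP-D3(BJ)/def2-SVP in the gas phase for the chloro member, 18.4 kcal/mol, is higher than that for the ethyl member, 16.4 kcal/mol. On the size of the gap: the blind forecast of 2.0 kcal/mol for the gap by which the ethyl member would lie below the other, both barriers taken in electronic energy above the separated molecules at ωB97M-V/def2-TZVP//B3LYP-D3(BJ)/def2-SVP in the gas phase, came out exactly right, which counts as a hit. Side by side in the calculation, the barrier in electronic energy above the separated molecules at ωB97M-V/def2-TZVP//B3LYP-D3(BJ)/def2-SVP in the gas phase of the chloro member lies 2.0 kcal/mol above that of the ethyl member.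

I turn to the two transition states. C1 carries the change, and C1-C7 is the bond I ask about. Then comes C3-O2, at the other end of the furan. I need a yardstick for progress. By bond order is meant the Wiberg bond order in the IAO basis, at B3LYP-D3(BJ)/def2-SVP. The two members are about the same in the C1-C7 distance, the C3-O2 distance, the mean share of their change in bond order that the two forming bonds have made and the synchronicity, all at the transition state. Now I look inside one molecule: at the transition state of the ethyl member, C3-O2 is less advanced than C1-C7. Where on the path do these saddle points stand? The transition state is central in both members. Where does the step end? The reaction energy in electronic energy between the separate, relaxed molecules of the two sides at ωB97M-V/def2-TZVP//B3LYP-D3(BJ)/def2-SVP in the gas phase for the ethyl member, -5.6 kcal/mol, and that for the chloro member, -5.2 kcal/mol, are about the same. One question remains, on how far the effect hangs on the method. The barrier in electronic energy above the separated molecules at B3LYP-D3(BJ)/def2-SVP in the gas phase for the ethyl member, 14.0 kcal/mol, is lower than that for the chloro member, 16.2 kcal/mol.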